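As drawn, the step is `CC(=O)OC[n:3]1[n:1][c:7](-c2ccccc2)[o:4][c:2]1=O>>CC(=O)OC[N-:3][N+:1]#[C:7]c1ccccc1.O=[C:2]=[O:4]`. The step drawn here, read from left to right, is a loss of carbon dioxide from a 1,3,4-oxadiazol-2(3H)-one to a nitrile imine. The reactant is built on a five-membered ring of N3, N1, C7, O4 and C2. C7 bears a phenyl group, with a double bond to N1 and a single bond to O4. C2 bears an exocyclic carbonyl oxygen and stands between O4 and N3. N3 bears a methylene carbon, and that carbon in turn bears the single-bonded oxygen of an acetate ester; three bonds separate N3 from the ester carbonyl carbon. N1 carries no substituent, and its only neighbours are N3 and C7. Two ring bonds break, C7-O4 and N3-C2. C2 and O4 leave the ring as carbon dioxide, with the exocyclic oxygen still on C2, and C2-O4 rises to a double bond. The remaining ring atoms N3, N1 and C7 become the open chain of the nitrile imine. In that chain, C7-N1 is drawn as a triple bond, and C7 has two neighbours, N1 and the phenyl carbon. N1 has a formal positive charge. N3 has a formal negative charge and two neighbours, N1 and the methylene carbon. All barriers rest on electronic energies from B3LYP-D3(BJ)/def2-SVP; as its zero a barrier has the reactant at its lowest located minimum; the geometries are those optimised in the gas phase, and a solvent model enters by single-point energies on them. This step's barrier stands at 51.3 kcal/mol in the gas phase and at 47.8 kcal/mol in a conductor-like polarizable continuum model of acetonitrile: the change of medium shifts the barrier by -3.5 kcal/mol. Among the steps counted for the class, 111 in all, a median shift of -4.0 kcal/mol is found, and a span of -5.4 kcal/mol to -2.7 kcal/mol for eight of ten; this step is one of the counted; it lies within that span. Turning to a further step of this class, its barrier in the gas phase less 4.0 kcal/mol stands for the one in the conductor-like model of acetonitrile, in most cases within 1.4 kcal/mol, the span's greatest distance from the median; the margin tells how well the one medium's barrier can stand in for the other's, nothing on the continuum model's accuracy. With this step's own numbers the rule reads 51.3 kcal/mol less 4.0 kcal/mol, or 47.3 kcal/mol, beside 47.8 kcal/mol computed in the conductor-like model of acetonitrile; the two lie 0.5 kcal/mol apart, inside the margin; the barrier in the gas phase, left as it is, lies 3.5 kcal/mol from the value computed in the conductor-like model of acetonitrile.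

How often such an estimate holds was counted on some computed cases of the class; for further cases it may hold less often.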